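At the reactant end of the path two separate molecules face each other: `[H]/[N:6]=[NH+:5]\[CH2-:2]`, a three-atom chain in which the methylene carbon C2 carries a formal negative charge and the central nitrogen N5 a formal positive one, and `N[CH:4]=O`, whose carbon C4 holds an amino group, a doubly bonded oxygen and the hydrogen H4. The product is `N[C:4](=O)[NH:6][NH:5][CH3:2]`. Reading one drawing against the other gives the list of changes. C4-H4 breaks. C2-H4 forms, which turns the methylene end into a methyl group. N6-C4 forms, which ties the terminal nitrogen of the chain to the carbon that gave up its hydrogen. In the drawings N6-N5 drops to a single bond, and the formal charges on C2 and N5 are gone in the product. The reacting atoms C2, N5, N6, C4 and H4 make up a ring of five atoms at the transition state.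

Three questions are open for this case. Where on the path does the transition state lie? How does the hydrogen transfer stand relative to the closing of the bond between nitrogen and carbon at that point? And does the path run through one stage or through several?

Two conventions are needed for what comes next: charges are IAO charges and bond orders are Wiberg bond orders in the IAO basis, and energies are given in electronic energy at B3LYP-D3(BJ)/def2-SVP in the gas phase, unless something else is named, and a barrier is counted from the complex of the two partners.

The place to look on the reactant side is H4 and its two carbon neighbours, along with the gap between N6 and C4. In the calculation, 24% into the stretch of the path in which the bonds change, the electronic energy at B3LYP-D3(BJ)/def2-SVP in the gas phase stands at 23.9 kcal/mol above the complex of the two partners; C2-H4 is 1.65 Å long (bond order 0.17), N6-C4 is 2.26 Å long (0.18), C4-H4 is 1.16 Å long (0.74).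

The saddle point is the next matter. On its location, the transition state lies at 35% of the stretch of the path in which the bonds change; judged by how far the bond changes have come, the transition state is central. The climb to it is a barrier in electronic energy above the complex of the two partners at B3LYP-D3(BJ)/def2-SVP in the gas phase that comes to 29.6 kcal/mol. Single-point refinement on the same geometries yields a barrier in electronic energy above the complex of the two partners at ωB97M-V/def2-TZVP//B3LYP-D3(BJ)/def2-SVP in the gas phase that comes to 32.4 kcal/mol.

For the two new bonds at that geometry, the computed bond orders show that C2-H4 is further along than N6-C4 at the transition state. The markers of progress can be set side by side: C2-H4 is half changed at 35% of the stretch of the path in which the bonds change, C4-H4 is half changed at 36% of that stretch, and N6-C4 is half changed at 49% of that stretch. As to the form of the path, along the path the bonds change in one stage.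

What remains to inspect lies on the product side of the saddle point, where the questions concern the position of H4 at the new methyl group and the distance still separating N6 from C4. There, 74% into the stretch of the path in which the bonds change, the electronic energy at B3LYP-D3(BJ)/def2-SVP in the gas phase stands at 5.7 kcal/mol below the complex of the two partners; C2-H4 is 1.11 Å long (bond order 0.93), N6-C4 is 1.82 Å long (0.76), C4-H4 is 2.18 Å long (0.03).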